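Question: in the reaction `COC(=O)[C:1]#[N+:8][N-:6]C.C1COC([C:3]#[N:2])O1>>COC(=O)[c:1]1[n:8][n:6](C)[c:3](C2OCCO2)[n:2]1`, which ring of atoms carries the bond changes, and what barrier and what margin belong to this step?

The ring of atoms in which the bonds change runs through C1, N8, N6, C3 and N2: at the saddle point these reacting atoms form a ring of five.

As drawn, from left to right, this step is a 1,3-dipolar cycloaddition of a nitrile imine to a nitrile.

The nitrile imine is the chain C1, N8, N6, drawn with a triple bond C1-N8, a positive formal charge on N8 and a negative formal charge on N6. C1 bears a methyl ester group, joined through the carbonyl carbon, and N6 bears a methyl group. The nitrile is a cyano group, with C3 triple-bonded to N2. C3 stands on the carbon of a five-membered dioxolane ring that lies between the two ring oxygens. Two bonds form: C1-N2 joins the ester-bearing carbon to the cyano nitrogen, and N6-C3 joins the methylated nitrogen to the cyano carbon. The triple bonds C1-N8 and N2-C3 are both lost, and each of these atom pairs becomes a link of the new ring. What is new in the product is a neutral triazole ring, closed by C1-N2 and N6-C3. In it, C1 bears the ester group between N8 and N2, and C3 bears the dioxolane ring between N2 and N6.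

In this class two molecules meet at the saddle point; its barriers here are measured from the separated molecules, at B3LYP-D3(BJ)/def2-SVP, gas phase, on that level's own geometries and harmonic frequencies.

Vibrations keep half a quantum each even at absolute zero: the zero-point energy; its change on the way to the saddle point goes into the barrier.

This step's barrier goes from 2.5 kcal/mol in electronic energy to 3.2 kcal/mol with zero-point energy: by +0.7 kcal/mol.

Among 39 steps of this class the correction runs from +0.5 kcal/mol to +1.3 kcal/mol in four cases of five, with +0.8 kcal/mol as its median; the step told here lies inside that range.

For a further step of the class: its electronic barrier plus 0.8 kcal/mol, margin 0.5 kcal/mol: enough in at least four of five counted steps.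

This step's own sum, 3.3 kcal/mol, misses the computed 3.2 kcal/mol by 0.1 kcal/mol: inside the margin.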